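Bonds to account for in `C[Si](C)(C)O[C:4]1=[CH:2][CH2:7][CH:8]=[C:9](C)[CH2:6]1>>C[Si](C)(C)O[c:4]1[cH:2][cH:7][cH:8][c:9](C)[cH:6]1.[H][H]`: H7-H6 is new on the right, C7-H7 and C6-H6 are gone. The step drawn here, read from left to right, is a loss of dihydrogen from a cyclohexa-1,4-diene to an arene.

On the left stands one molecule, a six-membered carbon ring with double bonds at C4-C2 and C8-C9. It is a silyl enol ether, with the trimethylsilyloxy group on C4 and a methyl group on C9. C7 and C6 are the ring's two methylene carbons, facing each other across the ring. Each carries two hydrogens as drawn, one of them named: H7 on C7, H6 on C6. Neither carbon bears any group besides hydrogen. On the right stand two molecules. One is dihydrogen, `[H][H]`, the two named hydrogens now bonded to each other. The other is `C[c:9]1[cH:8][cH:7][cH:2][c:4](O[Si](C)(C)C)[cH:6]1`, an aryl trimethylsilyl ether whose methyl group stands meta to the oxygen. C7 and C6 each keep one hydrogen there and are ring carbons of the arene. C7-C2, C7-C8, C9-C6 and C6-C4 gain double-bond character. C4-C2 and C8-C9, drawn double on the left, are arene ring bonds on the right.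

Throughout this class one molecule becomes two; both reaction energies are differences between the separate, relaxed molecules of the two sides, product side less reactant side; the geometries, the harmonic frequencies and the energies all come from one level, B3LYP-D3(BJ)/def2-SVP in the gas phase; 298.15 K, every species an ideal gas at 1 atm. A correction of -15.8 kcal/mol leads from this step's reaction energy of 0.8 kcal/mol in electronic energy to -15.0 kcal/mol in free energy. By itself the entropy term is -10.0 kcal/mol: each of the two products has translation and rotation of its own, where the one reactant had a single share; zero-point energy and thermal enthalpy make up the other -5.8 kcal/mol of the correction. Across all classes, over 8,144 computed steps in which one molecule becomes two (none larger than 24 non-hydrogen atoms), the median correction is -15.1 kcal/mol, four in five from -17.1 kcal/mol to -13.3 kcal/mol; a step of an unknown class can go by this: take 15.1 kcal/mol off its electronic reaction energy, give or take 2.0 kcal/mol. The margin is too narrow for some kinds of splitting, though, which take off about 18 kcal/mol. In this one class 117 steps are counted: median correction -13.8 kcal/mol, four fifths of them between -15.3 kcal/mol and -13.3 kcal/mol; this step's own correction lies under that range. To estimate the reaction energy in free energy of a further step of this class, take 13.8 kcal/mol off its electronic reaction energy and allow 1.5 kcal/mol, that range's farthest reach from its median; neither margin says how accurate a reaction energy is at this level: each measures the spread of the correction. On this step, by the count of molecules alone, 0.8 kcal/mol less 15.1 kcal/mol gives -14.3 kcal/mol, 0.7 kcal/mol from the computed -15.0 kcal/mol: inside the count's margin of 2.0 kcal/mol. The class's rule, worked likewise: 0.8 kcal/mol less 13.8 kcal/mol gives -13.0 kcal/mol, 2.0 kcal/mol from the computed -15.0 kcal/mol, outside the class's margin of 1.5 kcal/mol; here the coarser rule comes nearer.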